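Which bonds change in the step `CO[C@H:9]1[C:8](=O)[CH:4]=[C:3]1Cc1ccccc1>>CO/[CH:9]=[C:3](/Cc1ccccc1)[CH:4]=[C:8]=O`, and what sits at its reacting atoms? C9 carries a methoxy group and one hydrogen and is drawn as a stereocentre, and its ring neighbour C8 is a ketone carbon bearing the carbonyl oxygen. C3, bonded to C9, carries a benzyl group, and C4 carries one hydrogen. The step drawn here, read from left to right, is an electrocyclic ring opening of a cyclobutenone to a vinylketene. On the left stands `CO[C@H:9]1[C:8](=O)[CH:4]=[C:3]1Cc1ccccc1`, with a ring of four carbons in the order C3, C4, C8, C9. On the right stands `CO/[CH:9]=[C:3](\[CH:4]=[C:8]=O)Cc1ccccc1`, in which these four carbons form an open chain. C8-C9 breaks, and no bond joins two atoms that were unbonded on the left. C3-C9 rises to a double bond, C4-C3 drops to a single bond, and C8-C4 rises to a double bond. C8 is now the middle carbon of a cumulated unit, double-bonded to C4 and to oxygen. C9 is now an alkene carbon and no stereocentre, and the new double bond is drawn with the methoxy group on the same side as C4 and opposite the benzyl group.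

Electronic energies in the gas phase are used throughout; one set of geometries, optimised at B3LYP-D3(BJ)/def2-SVP, serves both levels; a reaction energy is the difference between the reactant and the product, each at its lowest located minimum. From B3LYP-D3(BJ)/def2-SVP to B3LYP-D3(BJ)/def2-TZVP this step's reaction energy goes from -5.8 kcal/mol to -7.2 kcal/mol; the shift is -1.4 kcal/mol. In this class, with 919 steps counted, the same change of level shifts the reaction energy by -1.8 kcal/mol in the median, by -2.9 kcal/mol to -0.7 kcal/mol in eight of ten; this step, one of those counted, lies inside that span. As to a further step of the class, its reaction energy at B3LYP-D3(BJ)/def2-SVP less 1.8 kcal/mol stands for the one at B3LYP-D3(BJ)/def2-TZVP, usually to within 1.1 kcal/mol, as far as that span reaches from the median; it is the shift's spread that the margin measures: how near either level comes to the true value is another matter. Applied to this step, the rule turns -5.8 kcal/mol into -7.6 kcal/mol (less 1.8 kcal/mol); at B3LYP-D3(BJ)/def2-TZVP the calculation gives -7.2 kcal/mol; 0.4 kcal/mol apart, inside the margin.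

How often such an estimate holds was counted on some computed cases of the class; for further cases it may hold less often.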